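Student: What happens in `C[C@@H:7]1[CH2:2][C:4](=O)[N:6]1C>>C[CH:7]=[CH2:2].C[N:6]=[C:4]=O`, and how high is its barrier?

Tutor: The bonds that have to break are C2-C4 and C7-N6. The step drawn here, read from left to right, is a [2+2] cycloreversion of a beta-lactam to an alkene and an isocyanate. The reactant `C[C@@H:7]1[CH2:2][C:4](=O)[N:6]1C` is a four-membered ring of C2, C4, N6 and C7. C4 is the carbonyl carbon of the lactam and is bonded to N6, which carries a methyl group. C7 is a stereocentre bearing a methyl group and one hydrogen, and C2 is a methylene group between C7 and C4. C2-C7 rises to a double bond in the alkene `[CH2:2]=[CH:7]C`, where C2 is the methylene end and C7 bears the methyl group. N6-C4 rises to a double bond in the isocyanate `C[N:6]=[C:4]=O`, where C4 now bears two double bonds, one to N6 and one to oxygen.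

Counted from the reactant at its lowest located minimum: electronic energies, gas phase, geometries from B3LYP-D3(BJ)/def2-SVP throughout. This step's barrier is 54.8 kcal/mol at B3LYP/def2-SVP and 55.0 kcal/mol at B3LYP-D3(BJ)/def2-SVP: it moves by +0.2 kcal/mol. In its class, 43 steps computed alike, the same change comes to 0.0 kcal/mol in the median and to between -0.4 kcal/mol and +0.3 kcal/mol in eight of ten: this step lies inside that span. The class's median move is small, 0.0 kcal/mol, so it is the allowance that counts; for a next step of this class computed alike, add the class's median to its barrier at B3LYP/def2-SVP and allow 0.4 kcal/mol either way for the barrier at B3LYP-D3(BJ)/def2-SVP: the sum lay that near in eight of ten or more of the steps counted. Taken as it is, this step's barrier at B3LYP/def2-SVP misses the one at B3LYP-D3(BJ)/def2-SVP by 0.2 kcal/mol; with the median added the sum reads 54.8 kcal/mol and misses by 0.2 kcal/mol: within the allowance. This step is one of the 43 steps counted.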